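The reaction as drawn is `C[C:2]#[N+:1][CH-:5][C:4](F)=[CH2:7]>>C[C:2]1=[N:1][CH:5]=[C:4](F)[CH2:7]1`. A methyl group sits on C2, the carbon of the carbon-nitrogen triple bond. N1, at the other end of that triple bond, carries the formal positive charge and is joined to C5, which bears one hydrogen and the formal negative charge. Next along the chain comes C4, which holds a fluorine and is double-bonded to C7, a methylene end. The reactant is an open chain, neutral overall, and C2 and C7 are the atoms that meet. C2-C7 forms as a new bond and closes the chain into a ring. In the same step, C2-N1 drops to a double bond, C4-C7 drops to a single bond and C5-C4 rises to a double bond. The product is a five-membered ring with no formal charges, in which C7 is a methylene carbon between C2 and C4.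

This reaction's class has a card (a summary in numbers, counted over reactions of one class), which rests on 53 reactions of our own computing; each is, as drawn, a 1,5-electrocyclisation of a C-vinyl nitrile ylide; these reactions all start from a nitrile ylide with a prop-1-en-2-yl group on the carbanion carbon and a carbon group on the nitrile carbon, a C-vinyl nitrile ylide with methyl on the nitrile carbon and a group on the inner carbon of the vinyl group or a C-vinyl nitrile ylide with a para-substituted phenyl ring on the nitrile carbon. Energies are electronic energies at ωB97M-V/def2-TZVP//B3LYP-D3(BJ)/def2-SVP in the gas phase; a barrier counts from the minimum at the reactant end of the path. With 9.9 kcal/mol as their median, eight of ten of the card's barriers fall between 9.1 kcal/mol and 10.8 kcal/mol. On its own members, one left out at a time, the card's estimate errs by 0.6 kcal/mol on the mean and stays within two kcal/mol for 100% of them. Made without this reaction, the estimate is 9.9 kcal/mol. The barrier that the calculation finds for this reaction is 11.8 kcal/mol. That lies over the upper end of the span of the card's middle eight tenths. By 1.9 kcal/mol the estimate is too low: a miss larger than the card's mean error, 0.6 kcal/mol. At the saddle point, in eight of ten of the card's reactions C2-C7 measures between 2.43 Å and 2.46 Å; the card's estimate is 2.45 Å, the calculated length 2.42 Å.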